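A forecaster with only the structures in hand could see which bonds change, at which level and in which medium, and could see no number of the calculation. The step as drawn is `C[C@H:2]1[CH:3]=[C:6](c2ccccc2)[CH2:9][S:4]1(=O)=O>>C/[CH:2]=[CH:3]\[C:6](c1ccccc1)=[CH2:9].O=[S:4]=O`. As drawn, from left to right, this step is a cheletropic loss of sulfur dioxide from a 3-sulfolene to a diene. The five-membered ring holds S4, C2, C3, C6 and C9. S4 carries two oxygens and is bonded to C2 and C9. C2 bears a methyl group, C6 bears a phenyl group, and C9 is a methylene. C3 and C6 share the ring double bond. C2-S4 and C9-S4 break, and sulfur dioxide leaves. C2-C3 rises to a double bond, C6-C9 rises to a double bond, and C3-C6 drops to a single bond.

From these structures the forecaster reasoned that both carbon-sulfur bonds would stretch in a single event. The forecaster argued that the two bonds were unequal. It reasoned that C2 was a secondary carbon that would stabilize developing radical or allylic character. It judged the bare methylene at C9 to offer less of this. The forecaster expected C2-S4 to be clearly longer than C9-S4 at the transition state. Both lengths should lie beyond a normal carbon-sulfur single bond and short of full separation. The phenyl group on C6 should help delocalize the emerging diene character and should lower the barrier. The methyl group on C2 should add a little stabilization. The forecaster concluded that the barrier would sit slightly below that of an unsubstituted sulfolene. The forecaster pictured both bonds stretched with sulfur dioxide still bound; it concluded that the transition state would be central.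

The calculation locates a saddle point with a single imaginary frequency of 306i cm-1. The bond at the methyl-bearing carbon starts with C2-S4 at 1.85 Å at the reactant end of the path and arrives at C2-S4 at 2.52 Å at the transition state. The forecast of 2.45 Å for C2-S4 came out 0.07 Å too short, which counts as a hit. The bond at the methylene end begins with C9-S4 at 1.83 Å at the reactant end of the path and reaches C9-S4 at 2.17 Å at the transition state. The forecast of 2.25 Å for C9-S4 came out 0.08 Å too long, which counts as a hit.

The electrons of the ring come next, and the charges are IAO charges and the bond orders are of Wiberg's kind, in the IAO basis. S4 bears a charge of 1.90 e on S4 at the reactant end of the path and a charge of 1.49 e on S4 at the transition state. C2 carries a charge of -0.28 e on C2 at the reactant end of the path and a charge of -0.12 e on C2 at the transition state. C9 has a charge of -0.45 e on C9 at the reactant end of the path and a charge of -0.36 e on C9 at the transition state. The carbon-sulfur bonds stand at a C2-S4 bond order of 0.25 and a C9-S4 bond order of 0.43. The carbon framework shows a C2-C3 bond order of 1.42, a C6-C9 bond order of 1.29 and a C3-C6 bond order of 1.43. Measured on each bond's own scale, C2-S4 stands at 66% of its change in bond order, and C9-S4 stands at 45% of its change in bond order. C2-S4 is further along than C9-S4 at the transition state. The two breaking bonds have made 56% of their change in bond order on average at the transition state, with a synchronicity of 0.81 at the transition state. Of the stretching of the two breaking bonds in the imaginary mode, C2-S4 makes up 47%.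

Now the position of the saddle point along the path. The blind forecast that the transition state would be central holds: the saddle point is central. The path runs in one stage.

What remains is the energy of the step. Barriers are counted from the reactant at its lowest located minimum; unless something else is named they are given in electronic energy, in the gas phase, at B3LYP-D3(BJ)/def2-SVP. The whole step from the sulfone to the two products carries a reaction energy of 12.8 kcal/mol in electronic energy between the separate, relaxed molecules of the two sides at B3LYP-D3(BJ)/def2-SVP in the gas phase. The climb to the saddle point comes out as a barrier of 23.9 kcal/mol in electronic energy above the reactant at its lowest located minimum at B3LYP-D3(BJ)/def2-SVP in the gas phase. The blind forecast of 31.0 kcal/mol for the barrier in electronic energy above the reactant at its lowest located minimum at B3LYP-D3(BJ)/def2-SVP in the gas phase came out 7.1 kcal/mol too high. On the same geometries the more reliable ωB97M-V/def2-TZVP gives this step a barrier of 38.4 kcal/mol and a reaction energy of +21.0 kcal/mol.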